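Note to self, one step to keep: `C/C(C1OCCO1)=[C:6]1/[CH2:2][C:4](=O)[O:1]1>>CC(C1OCCO1)=[C:6]=[CH2:2].O=[C:4]=[O:1]`.

The forecaster thought that the four-membered ring would fall apart into two fragments at a single transition state. As drawn, from left to right, this step is a loss of carbon dioxide from a 4-alkylidene beta-lactone to an allene. Reading the drawing, the ring holds O1, C4, C2 and C6. The methylene carbon C2 sits between the carbonyl carbon C4 and C6, and C6 carries the exocyclic double bond to the carbon bearing the methyl group and the dioxolane ring. Two bonds break, C2-C4 and O1-C6, and no bond forms. C2-C6 rises to a double bond and C4-O1 rises to a double bond. One fragment is carbon dioxide, built from C4 with its two oxygens. The other is the allene, three carbons in a row with two cumulated double bonds.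

Which bond would lead was the forecaster's next question. The forecaster argued that loosening O1-C6 would put positive character on a vinylic carbon, and that would be poor. The forecaster reasoned that loosening C2-C4 would place negative character on C2 and that the acyloxy fragment would be good at accepting charge. The forecaster expected C2-C4 to be somewhat more stretched than O1-C6 at the transition state. The forecaster assumed that both bonds would be stretched by one common fraction of their normal lengths. The forecaster reasoned that the step would stay synchronous, with both bonds partly broken at the same geometry. The forecaster concluded that the transition state should be central because both cleaving bonds would already be lengthened. For the barrier, the forecaster assumed that lactones of this kind could be isolated at room temperature and would fragment only on heating; it reasoned that the barrier should be sized to match.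

Now the calculation. The saddle point has a single imaginary frequency of 757i cm-1. Of the stretching of the two breaking bonds in the imaginary mode, C2-C4 makes up 63%.

Start with the carbon-carbon bond, where the optimised structures give a C2-C4 distance of 1.53 Å at the reactant end of the path and a C2-C4 distance of 1.77 Å at the transition state. The forecast of 2.15 Å for C2-C4 is 0.38 Å longer than the calculated value.

The ring oxygen's bond comes next, with an O1-C6 distance of 1.41 Å at the reactant end of the path and an O1-C6 distance of 2.19 Å at the transition state. The forecast of 2.05 Å for O1-C6 is 0.14 Å shorter than the calculated value and counts as a hit. The guesses that C2-C4 would be the more stretched bond and that both bonds would stretch by a common fraction do not hold: O1-C6 is stretched much further.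

Then the bonding. The bond orders are of Wiberg's kind, in the IAO basis and the charges are IAO charges, at B3LYP-D3(BJ)/def2-SVP. The saddle point carries a bond order of 0.57 for C2-C4 at the transition state and a bond order of 0.18 for O1-C6. The computed structure also has a bond order of 1.29 for C2-C6 and a bond order of 1.48 for C4-O1. Put as progress, C2-C4 has made 39% of its change in bond order, and O1-C6 has made 81% of its change in bond order. The step is thus less synchronous than the forecaster expected, with O1-C6 well ahead of C2-C4. On average the two breaking bonds stand at 60% of their change in bond order. The blind forecast that the transition state would be central does not hold: the saddle point is late.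

Energies last. What follows is free energy (harmonic, 1 M) at ωB97M-V/def2-TZVP on geometries from B3LYP-D3(BJ)/def2-SVP in the gas phase wherever nothing else is named, with each barrier counted from the reactant at its lowest located minimum. Between the two sides of the step stands a reaction energy of -9.5 kcal/mol in free energy (harmonic, 1 M) between the separate, relaxed molecules of the two sides at ωB97M-V/def2-TZVP//B3LYP-D3(BJ)/def2-SVP in the gas phase. How high is the climb to the saddle point? With the saddle point and the minima on both sides kept as optimised at B3LYP-D3(BJ)/def2-SVP, the barrier in free energy (harmonic, 1 M) above the reactant at its lowest located minimum in the gas phase comes to 42.3 kcal/mol at B3LYP-D3(BJ)/def2-SVP, 41.2 kcal/mol at B3LYP-D3(BJ)/6-31G(d), 47.7 kcal/mol at PBE0-D3(BJ)/def2-SVP, 49.7 kcal/mol at ωB97X-D/def2-SVP and 46.3 kcal/mol at ωB97M-V/def2-TZVP. The blind forecast of 32.0 kcal/mol for the barrier in free energy (harmonic, 1 M) above the reactant at its lowest located minimum at ωB97M-V/def2-TZVP//B3LYP-D3(BJ)/def2-SVP in the gas phase lies 14.3 kcal/mol under the calculated value.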